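Start with what the drawings themselves allow. In `CCC(=O)[N-:8][N+:1](C)=[CH2:2]`, the negatively charged N8 carries a propanoyl group, the positively charged N1 carries a methyl group, and C2 is a bare methylene end doubly bonded to N1. In `Br[C:4]#[CH:5]`, C4 carries the bromine, C5 carries a hydrogen, and a triple bond joins the two. What has to be known at the outset? Which alkyne carbon meets C2, and which meets N8? Two answers are possible. On the substituted carbon at nitrogen path, C2-C5 forms and N8-C4 forms, giving `CCC(=O)[N:8]1[C:4](Br)=[CH:5][CH2:2][N:1]1C`, with bromine on the carbon bonded to N8. On the substituted carbon at carbon path, C2-C4 forms and N8-C5 forms, giving `CCC(=O)[N:8]1[CH:5]=[C:4](Br)[CH2:2][N:1]1C`, with bromine on the carbon bonded to the ring methylene. On either path, C2-N1 drops to a single bond and C4-C5 drops to a double bond. Both products are drawn as five-membered rings.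

What could be argued from the structures alone? The forecaster reasoned that the carbonyl would damp N8, and it mistook C2 for the more nucleophilic end, which in an azomethine imine like this one is the end nitrogen, N8. Bromine on the triple bond should make the remote C5 the better acceptor site. The forecaster reasoned that C2, wrongly taken as the most nucleophilic end, should pair with C5, as the most electrophilic one. The forecaster argued that bromine would be tolerated more easily beside the acyl group than on the carbon approaching C2. The forecaster expected that the substituted carbon at nitrogen path would have the lower barrier.

Energies are given in electronic energy at ωB97M-V/def2-TZVP//B3LYP-D3(BJ)/def2-SVP in the gas phase, unless something else is named, and a barrier is counted from the separated molecules. As for the two barriers, the blind forecast that the substituted carbon at nitrogen path would have the lower barrier does not hold: the barrier in electronic energy above the separated molecules at ωB97M-V/def2-TZVP//B3LYP-D3(BJ)/def2-SVP in the gas phase on the substituted carbon at nitrogen path, 10.9 kcal/mol, and that on the substituted carbon at carbon path, 11.8 kcal/mol, are about the same. How wide is the gap between them? The barrier in electronic energy above the separated molecules at ωB97M-V/def2-TZVP//B3LYP-D3(BJ)/def2-SVP in the gas phase of the substituted carbon at carbon path and that of the substituted carbon at nitrogen path lie 0.9 kcal/mol apart, which counts as about the same. Can the two be ranked from a gap of that size? The substituted carbon at nitrogen path and the substituted carbon at carbon path lie too close to name a winner.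

What, then, do the two transition states look like? The distances across which the new bonds are closing come next. One saddle point has C2-C5 at 2.21 Å and N8-C4 at 2.49 Å at the transition state of the substituted carbon at nitrogen path. Its rival has C2-C4 at 2.33 Å and N8-C5 at 2.33 Å at the transition state of the substituted carbon at carbon path.

Where does the charge sit in these two structures? The charges are IAO charges and the bond orders are of Wiberg's kind, in the IAO basis, at B3LYP-D3(BJ)/def2-SVP. Take the nitrogen that bears the propanoyl group: the charge on N8 at the transition state of the substituted carbon at carbon path, -0.31 e, is more positive than that at the transition state of the substituted carbon at nitrogen path, -0.34 e. At the methylene end, the charge on C2 at the transition state of the substituted carbon at nitrogen path, -0.17 e, and that at the transition state of the substituted carbon at carbon path, -0.15 e, are about the same. And the two alkyne carbons? One saddle point shows C5 with a charge of -0.25 e at the transition state of the substituted carbon at nitrogen path and C4 with a charge of -0.17 e. The other shows C4 with a charge of -0.22 e at the transition state of the substituted carbon at carbon path and C5 with a charge of -0.18 e.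

How far have the two paths travelled at these points? The transition state is early in both paths. What of the products that lie at the far side of each path? In the calculation, the reaction energy in electronic energy between the separate, relaxed molecules of the two sides at ωB97M-V/def2-TZVP//B3LYP-D3(BJ)/def2-SVP in the gas phase on the substituted carbon at carbon path, -68.3 kcal/mol, is lower than that on the substituted carbon at nitrogen path, -64.9 kcal/mol. One check remains, on the barriers at the geometry's own level: the barrier in electronic energy above the separated molecules at B3LYP-D3(BJ)/def2-SVP in the gas phase on the substituted carbon at nitrogen path, 6.5 kcal/mol, and that on the substituted carbon at carbon path, 7.0 kcal/mol, are about the same.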